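The first thought on these structures goes to the oxygen bridge and the etheno unit beside it: `COC(=O)[C:9]1=[C:3](c2cccc(Cl)c2)[C@H:6]2O[C@@H:1]1[CH:5]=[CH:2]2>>COC(=O)[c:9]1[c:3](-c2cccc(Cl)c2)[cH:6]o[cH:1]1.[CH:2]#[CH:5]`. The step drawn here, read from left to right, is a retro-Diels-Alder loss of an alkyne from a 7-oxanorbornadiene to a furan. In the reactant `COC(=O)[C:9]1=[C:3](c2cccc(Cl)c2)[C@H:6]2O[C@@H:1]1[CH:5]=[CH:2]2` the bridgehead carbons C1 and C6 are each bonded to the ring oxygen. C1 is also bonded to C9, and C6 is also bonded to C3. C9 bears the ester group, C3 bears the chloroaryl group, and a double bond joins these two carbons. C6-C3 and C9-C1 are drawn as single bonds. C5 and C2 make up the etheno unit, with C5 bonded to C1 and C2 bonded to C6. Two bonds must break, C1-C5 and C6-C2. The etheno carbons then leave as acetylene, `C#C`, and the rest of the molecule remains as the furan `COC(=O)[c:9]1[cH:1]o[cH:6][c:3]1-c1cccc(Cl)c1`, which keeps the ester group and the chloroaryl group. The ring oxygen stays bonded to C1 and C6 throughout the drawn change.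

The forecaster reasoned that these two breaks would free the bridge and deliver the furan ring in one reorganisation. The forecaster expected a large driving force from this change. The forecaster argued that the step should still cost energy, since a pair of bonds would have to go and the departing acetylene would carry scant stabilisation of its own. The forecaster judged that the ester group and the chloroaryl group would help delocalise the developing ring system. These groups should lower the barrier somewhat, but their remote position should keep that effect small. The forecaster inferred that the new ring system would be realised only late along the fragmentation coordinate. The saddle point should accordingly lie late, with C1-C5 and C6-C2 each stretched beyond a single-bond length. These considerations should lead to one estimate of the barrier and to one estimated length for each of the two bonds.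

The geometry comes next. The optimised reactant has C6-C2 at 1.55 Å at the reactant end of the path and C1-C5 at 1.55 Å. The path has a single stage. The optimised saddle point has C6-C2 at 2.22 Å at the transition state. For this bond, the forecast of 2.20 Å for C6-C2 came out 0.02 Å too short, which counts as a hit. The other bridge bond stands at the same saddle point with C1-C5 at 2.08 Å. The forecast of 2.22 Å for C1-C5 came out 0.14 Å too long, which counts as a hit.

The next question is how much of each bond remains. Here the charges are IAO charges and the bond orders are of Wiberg's kind, in the IAO basis, at B3LYP-D3(BJ)/def2-SVP. The saddle point carries a C6-C2 bond order of 0.36 at the transition state and a C1-C5 bond order of 0.42. Around the ring that becomes the furan, the structure shows a C6-C3 bond order of 1.30, a C9-C1 bond order of 1.25 and a C3-C9 bond order of 1.42. The departing unit has a C5-C2 bond order of 2.49.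

How far have the two breaking bonds travelled? C6-C2 has covered 63% of the way to its product bond order, and C1-C5 has covered 57% of the way to its product bond order. On average the two breaking bonds stand at 60% of their change in bond order. The calculation also assigns a synchronicity of 0.95 at the transition state. The blind forecast that the transition state would be late holds: the saddle point is late.

Charges are read atom by atom, each beside its value in the reactant. The etheno carbons carry a charge of -0.15 e on C5 at the reactant end of the path and a charge of -0.21 e on C5 at the transition state, and likewise a charge of -0.16 e on C2 at the reactant end of the path and a charge of -0.21 e on C2 at the transition state. The bridgehead carbons carry a charge of 0.08 e on C6 at the reactant end of the path and a charge of 0.05 e on C6 at the transition state, and likewise a charge of 0.08 e on C1 at the reactant end of the path and a charge of 0.08 e on C1 at the transition state.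

Energies remain. For them, unless something else is named, an energy here is an electronic energy at ωB97M-V/def2-TZVP on geometries from B3LYP-D3(BJ)/def2-SVP in the gas phase, and a barrier is counted from the minimum at the reactant end of the path. The overall step comes with a reaction energy of 12.7 kcal/mol in electronic energy between the minima at the two ends of the path at ωB97M-V/def2-TZVP//B3LYP-D3(BJ)/def2-SVP in the gas phase. The climb to the saddle point comes out as a barrier in electronic energy above the minimum at the reactant end of the path at ωB97M-V/def2-TZVP//B3LYP-D3(BJ)/def2-SVP in the gas phase that comes to 41.5 kcal/mol. The blind forecast of 35.0 kcal/mol for the barrier in electronic energy above the minimum at the reactant end of the path at ωB97M-V/def2-TZVP//B3LYP-D3(BJ)/def2-SVP in the gas phase came out 6.5 kcal/mol too low.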